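`Brc1ccc(/[N:4]=[CH:2]/[CH:1]=[N+:5]=[N-:8])cc1`

Study notes on this step. A para-bromophenyl group sits on the imine nitrogen N4, the imine carbon C2 carries one hydrogen, and next door C1 carries one hydrogen and the diazo unit, N5 and N8: `Brc1ccc(/[N:4]=[CH:2]/[CH:1]=[N+:5]=[N-:8])cc1>>Brc1ccc(-[n:4]2[n:8][n:5][cH:1][cH:2]2)cc1`. The step drawn here, read from left to right, is a ring closure of an alpha-diazoimine to a 1,2,3-triazole.

The left side is one open-chain molecule, an imine whose carbon end is joined by a single bond to a diazo carbon. As drawn, N5 has a formal positive charge and the terminal N8 a formal negative charge. The right side is one molecule too, a five-membered ring of three nitrogens and two carbons with the bromophenyl group on one ring nitrogen, and it has no formal charges. The new bond is N4-N8: it joins the imine nitrogen to the terminal diazo nitrogen and closes the ring. No bond is drawn as broken outright. With the double bonds of the ring written out, C2-C1 rises to a double bond. N4-C2 drops to a single bond. The carbon-nitrogen double bond of the diazo unit is gone as well, and a single bond stands in its place in the ring.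

The two reaction energies told here are taken between the reactant and the product, each at its lowest located minimum, as the product side's energy less the reactant side's; the level is B3LYP-D3(BJ)/def2-SVP in the gas phase, for geometries and harmonic frequencies too; throughout this class one molecule becomes another. This step's reaction energy is -17.5 kcal/mol in electronic energy and -15.3 kcal/mol with zero-point energy: a correction of +2.2 kcal/mol. Every vibration keeps some energy even at absolute zero, its zero-point energy; the number of molecules stays the same, so no free motion is traded for vibration: the correction comes from vibrations that have grown stiffer or softer. Leaving the class aside and counting all 14,077 computed steps in which one molecule becomes another, none larger than 26 non-hydrogen atoms, the median of the corrections is 0.0 kcal/mol and four in five fall between -0.9 kcal/mol and +1.8 kcal/mol; without a class to go by, the estimate is the electronic reaction energy itself, give or take 1.8 kcal/mol. Among 92 counted steps of this class the median correction is +2.1 kcal/mol; +1.8 kcal/mol to +2.5 kcal/mol holds four in five; the step told here stands inside that range. The class's rule gives a further step's reaction energy with zero-point energy as its electronic reaction energy plus 2.1 kcal/mol, give or take 0.4 kcal/mol (how far that range reaches from its median); the margins told here describe the correction's spread, not the reaction energy's accuracy. Worked on this step, the rule by the count of molecules keeps -17.5 kcal/mol; computed: -15.3 kcal/mol; 2.2 kcal/mol apart, outside the count's margin of 1.8 kcal/mol. The class's rule yields -17.5 kcal/mol plus 2.1 kcal/mol, that is -15.4 kcal/mol, and leaves 0.1 kcal/mol to the computed -15.3 kcal/mol: inside the class's margin of 0.4 kcal/mol; on this step the class's rule is the closer of the two.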